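`C[S@@:3]([CH2:6][C:8](c1cccc(F)c1)=[CH2:5])=[O:9]`

Which bonds have to be made and broken? C5-O9 forms and C6-S3 breaks as you read across `C[S@@:3]([CH2:6][C:8](c1cccc(F)c1)=[CH2:5])=[O:9]>>C[S:3][O:9][CH2:5][C:8](c1cccc(F)c1)=[CH2:6]`. The step drawn here, read from left to right, is a [2,3]-sigmatropic rearrangement of an allylic sulfoxide or selenoxide (the Mislow-Evans type).

What are you looking at on the left? An allylic sulfoxide. S3 carries three groups as drawn: a methyl group, the oxygen O9 on a double bond, and the methylene carbon C6. S3 is also drawn with a defined configuration, so this reactant is a single enantiomer. C6 is bonded to C8, and C8 carries two things besides C6: a double bond to the terminal methylene C5, and a benzene ring with a fluorine at the meta position. What sits at the two ends of this allyl unit? C5 and C6 each carry two hydrogens, and C6 is the end attached to sulfur.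

Where does O9 go? To C5, the alkene end, the carbon that S3 is not attached to. What happens to the other bonds? C8-C6 rises to a double bond, C5-C8 drops to a single bond, and S3-O9 drops to a single bond. At the saddle point the reacting atoms S3, O9, C5, C8 and C6 form a ring of five atoms. The methyl group on S3 and the fluorine on the benzene ring stand outside the bonds that change.

The product `[CH2:6]=[C:8]([CH2:5][O:9][S:3]C)c1cccc(F)c1` is a sulfenate ester: S3 now bears the methyl group and O9 alone, O9 bridges S3 and C5, and C6 is the new terminal methylene. The drawing of the product carries no configuration at S3.

Geometries from B3LYP-D3(BJ)/def2-SVP; on them electronic energies in the gas phase, barriers from the reactant at its lowest located minimum. 12.2 kcal/mol at B3LYP-D3(BJ)/def2-SVP, 24.9 kcal/mol at ωB97M-V/def2-TZVP: this step's barrier moves by +12.7 kcal/mol between the two. In its class, 99 steps computed alike, the same change comes to +12.1 kcal/mol in the median and to between +7.3 kcal/mol and +13.6 kcal/mol in eight of ten: this step lies inside that span. The barrier at B3LYP-D3(BJ)/def2-SVP with the class's median added came within 4.8 kcal/mol of the barrier at ωB97M-V/def2-TZVP in eight of ten or more of these steps: allow for as much on a next step of the class. On this step itself 12.2 kcal/mol with the median added gives 24.3 kcal/mol, 0.6 kcal/mol from the 24.9 kcal/mol at ωB97M-V/def2-TZVP: within that allowance; without the median added the miss is 12.7 kcal/mol; this step is itself among the 99 steps counted.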